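Question: for the step `C1CC1[N+:7](=[CH2:9])[O-:5].N#C/[CH:4]=[CH:3]\C#N>>N#C[C@H:4]1[CH2:9][N:7](C2CC2)[O:5][C@H:3]1C#N`, how high is the barrier, how long are the two forming bonds at the transition state, and where does that transition state lie on the path?

The forecaster reasoned that the two cyano groups of the alkene would be strong electron acceptors. It reasoned that the dipole would then be the electron donor and the alkene the acceptor.

As drawn, from left to right, this step is a 1,3-dipolar cycloaddition of a nitrone to an alkene.

Partner A is `[CH2:9]=[N+:7]([O-:5])C1CC1`, which bears O5, N7 and C9, and partner B is `N#C/[CH:4]=[CH:3]\C#N`, which bears C3 and C4. In partner A, N7 carries the cyclopropyl group and a formal positive charge, O5 carries a formal negative charge, and C9 is a methylene end joined to N7 by a double bond. In partner B, C3 and C4 are joined by a double bond, and each bears one cyano group, the two groups drawn cis. Two bonds form, C9-C4 and O5-C3. C9-N7 drops to a single bond, and C4-C3 drops to a single bond. The product is a ring of five atoms: C3, C4, C9, N7 and O5.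

The forecaster judged this pair well matched, and it expected the match to make the barrier low. It thought that C9 would be open to attack, carrying no substituent. It assumed that the cyclopropyl group on N7 would be small and would stay away from the forming bonds. The forecaster concluded that the barrier on the electronic surface would be low for an addition of this family.

The forecaster reasoned that the carbon-carbon bond would be the stronger and more covalent of the two new bonds. It argued that C9 would pair with the electron-deficient alkene carbon through the dominant orbital interaction. It expected C9-C4 to be the more advanced at the transition state, and it expected the weaker carbon-oxygen bond to trail. It guessed a length for each of them, with O5-C3 the longer. The forecaster pictured both bonds still stretched and the alkene already pyramidalizing. It concluded that the transition state would be central.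

The calculation takes these points in turn, starting with the saddle point itself. The optimised structure has a single imaginary frequency of 455i cm-1, and the path has a single stage.

The height of the climb comes next. Unless something else is named, an energy here is an electronic energy at ωB97M-V/def2-TZVP on geometries from B3LYP-D3(BJ)/def2-SVP in the gas phase and a barrier is counted from the separated molecules. In the calculation the step has a 6.3 kcal/mol barrier above the separated molecules, in electronic energy at ωB97M-V/def2-TZVP//B3LYP-D3(BJ)/def2-SVP in the gas phase. The blind forecast of 10.0 kcal/mol for the barrier in electronic energy above the separated molecules at ωB97M-V/def2-TZVP//B3LYP-D3(BJ)/def2-SVP in the gas phase proved 3.7 kcal/mol too high.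

The step as a whole has a reaction energy that comes to -31.6 kcal/mol between the separate, relaxed molecules of the two sides, in electronic energy at ωB97M-V/def2-TZVP//B3LYP-D3(BJ)/def2-SVP in the gas phase.

The next item is the cost of bringing each molecule into its saddle-point shape. The electronic distortion energy of partner A at B3LYP-D3(BJ)/def2-SVP in the gas phase, 15.9 kcal/mol, is larger than that of partner B, 13.6 kcal/mol. Against that cost stands an electronic interaction energy of -28.2 kcal/mol between the two distorted partners at the transition state at B3LYP-D3(BJ)/def2-SVP in the gas phase. Among the frontier orbitals, the gap from the HOMO of partner A to the LUMO of partner B at B3LYP-D3(BJ)/def2-SVP, 3.0 eV, is smaller than the gap from the HOMO of partner B to the LUMO of partner A at B3LYP-D3(BJ)/def2-SVP, 7.8 eV.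

Now the geometry of the forming bonds. The optimised structure has C9-C4 at 2.01 Å at the transition state. The forecast of 2.20 Å for C9-C4 proved 0.19 Å too long. At the oxygen end the structure has O5-C3 at 2.12 Å. The forecast of 2.40 Å for O5-C3 proved 0.28 Å too long. For scale, the finished ring has C9-C4 at 1.56 Å at the product end of the path and O5-C3 at 1.44 Å.

How far has the electronic structure moved at the saddle point? By bond order is meant the Wiberg bond order in the IAO basis, by charge the IAO charge, at B3LYP-D3(BJ)/def2-SVP. As for charge, partner A has given up 0.16 e of charge at the transition state, and partner B has taken up 0.16 e of charge at the transition state. The forming bonds show a C9-C4 bond order of 0.50 at the transition state and an O5-C3 bond order of 0.35. The bonds of the old framework show a C9-N7 bond order of 1.29, a C4-C3 bond order of 1.31 and an N7-O5 bond order of 1.26.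

What of the motion across the saddle? C9-C4 makes up 84% of the stretching of the two forming bonds in the imaginary mode, and O5-C3 makes up 16% of the stretching of the two forming bonds in the imaginary mode. Along the path C9-C4 changes before O5-C3. The balance of the two forming bonds comes out as a synchronicity of 0.81 at the transition state.

Where, then, does the saddle point lie on the path? C9-C4 stands at 51% of its change in bond order at the transition state, and O5-C3 stands at 35% of its change in bond order. On average the two forming bonds stand at 43% of their change in bond order. The blind forecast that the transition state would be central holds: the saddle point is central.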